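Start from the groups at the reacting atoms, as drawn: `[CH:1]#[N+:8][NH-:7].C/[CH:2]=[N:4]/c1ccc(Cl)cc1>>C[C@@H:2]1[NH:7][N:8]=[CH:1][N:4]1c1ccc(Cl)cc1`. As drawn, from left to right, this step is a 1,3-dipolar cycloaddition of a nitrile imine to an imine. The nitrile imine has no substituent beyond its two hydrogens: C1 carries one hydrogen and is triple-bonded to N8, N8 carries the formal plus charge, and N7 carries the formal minus charge and the other hydrogen. In the imine, C2 carries a methyl group and one hydrogen and is double-bonded to N4, and N4 carries a para-chlorophenyl group. The product side is one neutral molecule, a five-membered ring made of two carbons and three nitrogens, in the order C2, N7, N8, C1, N4. Two new bonds close that ring: C1-N4 forms and N7-C2 forms. N4-C2 drops to a single bond. C1-N8, triple on the left, is drawn as a double bond in the ring. N7 and N8 bear no formal charge on the product side. C2 is a stereocentre in the drawn product, with N4, N7, the methyl group and one hydrogen on it. The para-chlorophenyl group on N4 and the methyl group on C2 stand on neighbouring ring atoms. The two levels differ in how the energy is computed, not in the structures: the geometries are those of B3LYP-D3(BJ)/def2-SVP; the energies are electronic, in the gas phase; by reaction energy is meant the difference between the separate, relaxed molecules of the two sides. From B3LYP-D3(BJ)/def2-SVP to ωB97M-V/def2-TZVP this step's reaction energy goes from -59.3 kcal/mol to -62.0 kcal/mol; the shift is -2.7 kcal/mol. In this class, with 49 steps counted, the shift has its median at -3.0 kcal/mol; -4.9 kcal/mol to -1.7 kcal/mol holds eight of ten; this step, one of those counted, lies inside that span. For a further step of this class, take 3.0 kcal/mol off its reaction energy at B3LYP-D3(BJ)/def2-SVP to estimate the one at ωB97M-V/def2-TZVP, with a margin of 1.9 kcal/mol (how far that span reaches from its median); the margin tells how well the one level can stand in for the other in this class, not how accurate either is. On this step: -59.3 kcal/mol less 3.0 kcal/mol gives -62.3 kcal/mol, where ωB97M-V/def2-TZVP gives -62.0 kcal/mol, a gap of 0.3 kcal/mol, inside the margin.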